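What could the forecaster see, and what not? It could see the drawn molecules and which bonds change; it could see no number of the calculation, neither an energy nor a length. The step as drawn is `COC(=O)C[N+:7](=[CH2:2])[O-:6].c1ccc([C:1]#[CH:4])nc1>>COC(=O)C[N:7]1[CH2:2][C:1](c2ccccn2)=[CH:4][O:6]1`. The step drawn here, read from left to right, is a 1,3-dipolar cycloaddition of a nitrone to an alkyne. Partner A is `[CH2:2]=[N+:7]([O-:6])CC(=O)OC`, which bears C2, O6 and N7, and partner B is `[CH:4]#[C:1]c1ccccn1`, which bears C1 and C4.

What can be read off the drawing? In partner A the methylene carbon C2 is double-bonded to N7, which also bears O6 and the chain with the ester group. In partner B the triple bond joins C1, which carries the pyridyl ring, to the terminal carbon C4. Two bonds form, C2-C1 and O6-C4, and they close a ring of five atoms: N7, C2, C1, C4 and O6. C2-N7 drops to a single bond, and C1-C4 ends as a double bond.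

From there the forecaster had only reasoning to go on. The forecaster reasoned that the pyridyl ring should pull electron density toward itself and make C4 the more electrophilic alkyne carbon. The forecaster judged that C2-C1 would land on the less electrophilic carbon, so it expected that bond to be the longer of the two at the transition state. O6-C4 should then be the more advanced contact. For the barrier, the forecaster reasoned that the alkyne would have to bend and give up some conjugation, and that the small nitrone should react readily. The forecaster concluded that the transition state should be central.

Each of these claims needs a number. Is there an intermediate on the way from one side to the other? The path runs in one stage. The next thing to know is how far apart the reacting atoms stand at the saddle point. The optimised structure has C2-C1 at 2.30 Å at the transition state, and the forecast of 2.30 Å for C2-C1 is exactly the calculated value and counts as a hit. At the carbon-oxygen contact the same structure has O6-C4 at 1.99 Å; the forecast of 2.17 Å for O6-C4 is 0.18 Å longer than the calculated value. What distance remains to be covered? The ring that closes has C2-C1 at 1.51 Å at the product end of the path and O6-C4 at 1.35 Å.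

Lengths are geometry, and the cost of reaching them is a separate question. Unless something else is named, an energy here is an enthalpy at ωB97M-V/def2-TZVP on geometries from B3LYP-D3(BJ)/def2-SVP in the gas phase and a barrier is counted from the separated molecules. What does it take to bring the partners into their saddle-point shapes, and what do they pay back in contact? The 12.9 kcal/mol of electronic energy to distort partner A, the 10.2 kcal/mol of electronic energy to distort partner B and the electronic interaction energy of -20.0 kcal/mol between them add up to the barrier of 3.1 kcal/mol in electronic energy above the separated molecules at B3LYP-D3(BJ)/def2-SVP in the gas phase. The figure to test comes next: the calculation arrives at a barrier of 10.8 kcal/mol at ωB97M-V/def2-TZVP//B3LYP-D3(BJ)/def2-SVP in the gas phase, in enthalpy, above the separated molecules. The blind forecast of 16.0 kcal/mol for the barrier in enthalpy above the separated molecules at ωB97M-V/def2-TZVP//B3LYP-D3(BJ)/def2-SVP in the gas phase lies 5.2 kcal/mol over the calculated value.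

Which pairing of frontier orbitals is the narrower one? The gap from the HOMO of partner B to the LUMO of partner A at B3LYP-D3(BJ)/def2-SVP, 6.0 eV, is larger than the gap from the HOMO of partner A to the LUMO of partner B at B3LYP-D3(BJ)/def2-SVP, 4.8 eV.

There remains the question of where on the path the saddle point lies, and that needs a measure. By bond order is meant the Wiberg bond order in the IAO basis, by charge the IAO charge, at B3LYP-D3(BJ)/def2-SVP. Does charge pass between the partners? Partner A has given up 0.06 e of charge at the transition state, and partner B has taken up 0.06 e of charge at the transition state. What do the new contacts amount to at that point? The structure shows C2-C1 with a bond order of 0.29 at the transition state and O6-C4 with a bond order of 0.37. The old framework carries C2-N7 with a bond order of 1.43, C1-C4 with a bond order of 2.44 and N7-O6 with a bond order of 1.21. How far is that along the way to the product? C2-C1 has made 29% of its change in bond order, and O6-C4 has made 33% of its change in bond order. A single index for the pair is a synchronicity of 0.93 at the transition state. The two forming bonds have made 31% of their change in bond order on average at the transition state. The blind forecast that the transition state would be central does not hold: the transition state is early.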